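`C/[N:3]=[N+:5](\C)[N-:9]C(=O)CC#N.FC(F)[C:1]#[CH:2]>>C[N:3]1[N:5](C)[N:9](C(=O)CC#N)[CH:2]=[C:1]1C(F)F`

`C/[N:3]=[N+:5](\C)[N-:9]C(=O)CC#N.FC(F)(F)[C:1]#[CH:2]>>C[N:3]1[N:5](C)[N:9](C(=O)CC#N)[CH:2]=[C:1]1C(F)(F)F`

Taken from left to right as drawn, each of the two reactions is a 1,3-dipolar cycloaddition of an azimine to an alkyne.

The single change between the two structures is the group on C1: the difluoromethyl member carries a difluoromethyl group there, the trifluoromethyl member a trifluoromethyl group. On the left-hand side of each reaction stand two molecules. One is the azimine, the same in both members: a chain of three nitrogens, N3, N5 and N9, with a methyl group on N3 and another on N5, a double bond between N3 and N5, a formal positive charge on N5 and a formal negative charge on N9. N9 also bears an acyl group whose carbonyl carbon leads through a methylene to a cyano group. The other molecule is a terminal alkyne, with a triple bond between C1 and C2, a hydrogen on C2 and the varied group on C1. On the right-hand side stands one neutral molecule with a ring of five atoms: N3, N5, N9, C2 and C1. The right-hand side has two bonds that the left-hand side lacks: N3-C1 forms, and N9-C2 forms. As drawn, no bond is gone. N3-N5 drops to a single bond. C1-C2 is a triple bond on the left and a double bond on the right. The changed group sits on C1 on both sides, directly on an atom whose bonds change: on the left on an alkyne carbon, on the right on a ring carbon bonded to N3 and C2.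

One definition serves both members: right-hand side less left-hand side, taken between the separate, relaxed molecules of the two sides; what is compared throughout is the electronic reaction energy at B3LYP-D3(BJ)/def2-SVP; two reaction energies within 1.0 kcal/mol of each other are too close to call; otherwise the more negative one is named as the lower; the four numbers rest on the structures optimised in the gas phase.

Taken in the gas phase, the reaction energy is -67.1 kcal/mol in the difluoromethyl member's case and -67.7 kcal/mol in the trifluoromethyl member's; neither is named as the lower, since 0.6 kcal/mol is too close to call.

In a conductor-like polarizable continuum model of toluene the difluoromethyl member shows a reaction energy of -63.7 kcal/mol, the trifluoromethyl member one of -65.2 kcal/mol: the trifluoromethyl member is lower in reaction energy by 1.5 kcal/mol.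

The trifluoromethyl member's reaction energy less the difluoromethyl member's equals the energy of an exchange on paper, in which the trifluoromethyl member's reaction runs forwards and the difluoromethyl member's backwards.

Putting the conductor-like model of toluene in place of the gas phase shifts the difluoromethyl member's reaction energy by +3.4 kcal/mol and the trifluoromethyl member's by +2.5 kcal/mol: the difference goes from -0.6 kcal/mol to -1.5 kcal/mol, a change of 0.9 kcal/mol.

From 377 reactions of this class 570 pairs were formed and counted: signs aside, the median is 3.7 kcal/mol for a reaction energy's shift and 0.8 kcal/mol for a difference's change, and 1.7 kcal/mol bounds the change in eight pairs out of ten; of 447 pairs with a lower member in the gas phase, that member is still the lower in the conductor-like model of toluene in 423, the other one in none, and the call is too close in 24; this pair is one of the pairs counted for the class.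

For a pair of the class that was not counted, estimate the difference in the conductor-like model of toluene by the one in the gas phase; eight times out of ten the two lie within 1.7 kcal/mol; of the 447 ranked pairs the ranking survives in 423; a difference changes by 0.8 kcal/mol in the median, a reaction energy on its own shifts by 3.7 kcal/mol: at least twice as much; the accuracy of the continuum model is not what these counts test.

This pair: a change of 0.9 kcal/mol in the difference, within the 1.7 kcal/mol that covers eight pairs in ten; no ranking can be given in the gas phase; in the conductor-like model of toluene the trifluoromethyl member is the lower.

How often such an estimate holds was counted on some computed cases of the class; for further cases it may hold less often.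

With the geometries unchanged, a better level, ωB97M-V/def2-TZVP, gives gas-phase reaction energies of -64.8 kcal/mol for the difluoromethyl member and -65.6 kcal/mol for the trifluoromethyl member.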